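Let us walk through this one slowly, and you keep your eye on four atoms. Stand at the reactant end, with every bond still as drawn. The molecule is `[H]/N=[C:4](C)\[CH:9]=[C:8](\N)[OH:5]`. Read it off with me. C4 is an imine carbon that carries a methyl group. It is joined to C9, which bears one hydrogen. C9 is double-bonded to C8, and C8 holds an amino group and the hydroxyl oxygen O5.

What comes out at the other end? Two molecules: `[H]/N=[C:4](/C)[OH:5]` and `N[C:8]#[CH:9]`. Compare them with the reactant and the changes are plain. The hydroxyl group leaves one carbon and ends up on another, so C8-O5 breaks and C4-O5 forms. The chain parts between the imine carbon and its neighbour, so C4-C9 breaks. In the drawn structures C8-C9 goes from a double bond to a triple bond. Which atoms take part? C4, C9, C8 and O5, and at the transition state they form a ring of four atoms.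

That leaves you with questions. How high is the barrier? Where on the path does the transition state lie? Do the three bonds change all at once, or one after the other?

Two conventions, and then we set off. For the energies, energies are given in electronic energy at B3LYP-D3(BJ)/def2-SVP in the gas phase, unless something else is named, and a barrier is counted from the minimum at the reactant end of the path. For the bonds, bond orders are Wiberg bond orders in the IAO basis and charges are IAO charges.

Now move along the path and stop where the hydroxyl oxygen stands between its two carbons. Look at both of its contacts, and at the carbon-carbon link as well: at 51% of the stretch of the path in which the bonds change the electronic energy at B3LYP-D3(BJ)/def2-SVP in the gas phase is 61.6 kcal/mol above the minimum at the reactant end of the path, with C4-O5 at 2.00 Å (bond order 0.17), C4-C9 at 1.52 Å (0.95), C8-O5 at 1.72 Å (0.72).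

Where is the top? As computed, the transition state lies at 69% of the stretch of the path in which the bonds change. How high is it? The path itself has a barrier in electronic energy above the minimum at the reactant end of the path at B3LYP-D3(BJ)/def2-SVP in the gas phase that comes to 94.0 kcal/mol. A single-point energy on the same geometries yields a barrier in electronic energy above the minimum at the reactant end of the path at ωB97M-V/def2-TZVP//B3LYP-D3(BJ)/def2-SVP in the gas phase that comes to 92.7 kcal/mol.

And the sequence? Take the new bond to oxygen and the carbon-carbon bond that has to go: along the path C4-O5 changes before C4-C9. Take the old bond to oxygen against that same carbon-carbon bond: along the path C4-C9 lags behind C8-O5.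

Go on past the top. What do you look at now? The same three distances once more, and among them the link between the imine carbon and C9: at 75% of the stretch of the path in which the bonds change the electronic energy at B3LYP-D3(BJ)/def2-SVP in the gas phase is 91.0 kcal/mol above the minimum at the reactant end of the path, with C4-O5 at 1.51 Å (bond order 0.79), C4-C9 at 1.63 Å (0.72), C8-O5 at 2.27 Å (0.09).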